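Which bonds have to be made and broken on the way from this open chain to the ring, `CC[C:7](/[CH:6]=[N:8]/C1CCCC1)=[N+:5]=[N-:2]>>CC[c:7]1[cH:6][n:8](C2CCCC2)[n:2][n:5]1`?

As drawn, from left to right, this step is a ring closure of an alpha-diazoimine to a 1,2,3-triazole.

Let us go through it patiently. One bond has to be made, N8-N2, and it closes the chain into a ring. Now look at what the reactant carries at the reacting atoms. C7 bears the ethyl group and the diazo group. That group has two nitrogens: N5, joined to C7 and carrying the formal positive charge, and the terminal N2, carrying the formal negative charge. C7 is also joined to C6, a carbon with one hydrogen. C6 has a double bond to the imine nitrogen N8, and N8 bears the cyclopentyl group. Writing the product with alternating double bonds, N8-C6 and C7-N5 each drop to a single bond and C6-C7 rises to a double bond. The new ring holds five atoms, C7, C6, N8, N2 and N5, with its three nitrogens in a row, and every ring atom is formally neutral.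

B3LYP-D3(BJ)/def2-SVP, gas phase, for energies, geometries and harmonic frequencies alike; in this class one molecule passes through the saddle point, and both barriers count from the minimum at the reactant end of the path. A barrier with zero-point energy is the electronic barrier plus the change in the energy that vibrations retain at absolute zero. This step shows 6.7 kcal/mol as electronic barrier and 6.6 kcal/mol with zero-point energy, hence a correction of -0.1 kcal/mol. The class is counted over 39 steps: their median correction is -0.2 kcal/mol, and four in five of them fall between -0.3 kcal/mol and -0.1 kcal/mol; the step told here lies at the upper end of that range. Once 0.2 kcal/mol was taken off, the electronic barrier came within the margin, 0.1 kcal/mol, of the barrier with zero-point energy in at least four of five counted steps; estimate a further step likewise. Here: 6.5 kcal/mol with the median correction, 6.6 kcal/mol by the calculation: 0.1 kcal/mol apart, inside the margin.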